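`COc1ccc([C@:1]2(C)[CH:7]=[CH:2][CH2:8][S:9]2(=O)=O)cc1>>COc1ccc(/[C:1](C)=[CH:7]/[CH:2]=[CH2:8])cc1.O=[S:9]=O`

`COC[C@:1]1(C)[CH:7]=[CH:2][CH2:8][S:9]1(=O)=O>>COC/[C:1](C)=[CH:7]/[CH:2]=[CH2:8].O=[S:9]=O`

One class holds both reactions shown: taken from left to right as drawn, either one is a cheletropic loss of sulfur dioxide from a 3-sulfolene to a diene.

Both reactions share one ring and one set of bond changes. Each left-hand side is a single molecule, a five-membered ring closed by C1, C7, C2, C8 and S9: S9 is a sulfur atom carrying two oxygens, C7-C2 is the ring double bond, C8 is a methylene carbon, and C1 carries a methyl group and one further substituent. Each right-hand side holds two molecules: sulfur dioxide, made of S9 and its two oxygens, and an open-chain diene with the carbon chain C1, C7, C2, C8. The bonds C1-S9 and C8-S9 break, and the ring is gone. C1-C7 rises to a double bond and C2-C8 rises to a double bond, while C7-C2 drops to a single bond. The one group that is changed is the further substituent on C1, which gives each member its name. On the left-hand side this group sits on C1, an atom whose bonds change; on the right-hand side it sits on the same atom, now an end of the diene. In the 4-methoxyphenyl member a benzene ring carbon is bonded to C1, and the methoxy group stands further off, at the opposite ring position. In the methoxymethyl member a methylene carbon is bonded to C1, and that carbon bears the methoxy oxygen.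

Two reaction energies within 1.0 kcal/mol of each other are too close to call; otherwise the more negative one is named as the lower; only the medium changes; the reaction energies stay electronic and at B3LYP-D3(BJ)/def2-SVP; reactants and products keep their gas-phase structures, and the solvent model is applied to these in a single-point calculation; both reaction energies are defined alike: the difference between the separate, relaxed molecules of the two sides, with the left-hand side subtracted.

For the reaction energy in the gas phase the calculation returns 6.6 kcal/mol for the 4-methoxyphenyl member and 10.3 kcal/mol for the methoxymethyl member: a difference of 3.7 kcal/mol, and the 4-methoxyphenyl member lies lower.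

Taken in a conductor-like polarizable continuum model of acetonitrile, the reaction energy is 9.1 kcal/mol in the 4-methoxyphenyl member's case and 12.3 kcal/mol in the methoxymethyl member's; the difference comes to 3.2 kcal/mol, and the lower value belongs to the 4-methoxyphenyl member.

On paper, the methoxymethyl member's reaction forwards and the 4-methoxyphenyl member's backwards add up to an exchange, whose energy is the methoxymethyl member's reaction energy less the 4-methoxyphenyl member's.

As the medium changes, the 4-methoxyphenyl member's reaction energy shifts by +2.5 kcal/mol, the methoxymethyl member's by +2.0 kcal/mol; the difference reads +3.7 kcal/mol in the gas phase and +3.2 kcal/mol in the conductor-like model of acetonitrile and so changes by 0.5 kcal/mol.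

For 365 pairs from 285 reactions of the class, signs aside, the median is 3.2 kcal/mol for a reaction energy's shift and 0.5 kcal/mol for a difference's change, and 0.9 kcal/mol bounds the change in eight pairs out of ten; for the 269 pairs that can be ranked in the gas phase, the ranking in the conductor-like model of acetonitrile is the same in 258, reversed in none and too close to call in 11; that count includes this pair.

In the case of one more pair from this class, the difference in the gas phase serves as the estimate in the conductor-like model of acetonitrile, to within 0.9 kcal/mol eight times out of ten; of the 269 ranked pairs the ranking survives in 258; the 0.5 kcal/mol of a difference compares with 3.2 kcal/mol for a reaction energy on its own: at least double; the counts compare one setting with the other and give no verdict on the continuum model.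

The rule, applied to this pair, misses by 0.5 kcal/mol, within the 0.9 kcal/mol allowed; in the gas phase as in the conductor-like model of acetonitrile, the lower reaction energy belongs to the 4-methoxyphenyl member.

How often such an estimate holds was counted on some computed cases of the class; for further cases it may hold less often.

The gas-phase reaction energies are better taken from ωB97M-V/def2-TZVP, which on the same geometries gives +14.8 kcal/mol for the 4-methoxyphenyl member and +17.7 kcal/mol for the methoxymethyl member.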